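For the step drawn here, between a ketene and a ketene that carries a silyl group, how far apart do the barriers from two kinds of calculation stand, does the step go with its class, and what is to be allowed for on a next step of that class?

The groups on and next to the reacting atoms can be read off the reaction as drawn: `O=[C:5]=[CH2:1].CC([Si](C)(C)C)=[C:9]=[O:2]>>C/C([Si](C)(C)C)=[C:9]1\[CH2:1][C:5](=O)[O:2]1`.

As drawn, from left to right, this step is a [2+2] cycloaddition of two ketenes to a 4-alkylidene beta-lactone (the diketene type).

The unsubstituted ketene, `[CH2:1]=[C:5]=O`, has two hydrogens on its terminal carbon C1, and C1 is doubly bonded to C5, which also carries a doubly bonded oxygen that takes no part in the changes. The other molecule, `CC(=[C:9]=[O:2])[Si](C)(C)C`, is a disubstituted ketene. Its C9 is doubly bonded to O2 on one side and, on the other, to an unlabelled carbon bearing a methyl group and a trimethylsilyl group. That carbon stands next to the reacting atom C9, and its double bond to C9 is present on both sides of the reaction.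

Two bonds form between the molecules. C1-C9 forms as a new carbon-carbon bond, and C5-O2 forms as a new carbon-oxygen bond. C1-C5 drops to a single bond, and C9-O2 drops to a single bond.

The product has a new four-membered ring of C1, C5, O2 and C9. In it C1 is a methylene carbon, C5 is a carbonyl carbon bonded to the ring oxygen O2, and C9 bears O2 and the alkylidene double bond.

The geometries come from B3LYP-D3(BJ)/def2-SVP; the barriers, electronic energies in the gas phase, count from the separated molecules.

24.9 kcal/mol at B3LYP-D3(BJ)/def2-SVP, 26.9 kcal/mol at ωB97M-V/def2-TZVP: this step's barrier moves by +2.0 kcal/mol between the two.

The class's own record, 266 steps computed alike: a median move of +2.4 kcal/mol, eight of ten from +0.7 kcal/mol to +3.4 kcal/mol: this step lies inside that span.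

What to allow for on a next step of this class computed alike: 1.7 kcal/mol around the barrier at B3LYP-D3(BJ)/def2-SVP with the class's median added, as in eight of ten or more of these steps.

Tried on this step: 27.3 kcal/mol expected, 26.9 kcal/mol found at ωB97M-V/def2-TZVP: off by 0.4 kcal/mol, inside the allowance.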